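Two bonds to make and none to break in `C[C:7](C)=[S+:4][O-:2].[CH:5]#[CH:8]>>C[C:7]1(C)[S:4][O:2][CH:8]=[CH:5]1`: C7-C5 ties the carbon end of the sulfur compound to one alkyne carbon, and O2-C8 ties its oxygen end to the other. The sulfur compound is an open chain of three atoms, C7, S4 and O2. C7 carries two methyl groups and a double bond to S4. S4 carries a formal plus charge and a single bond to O2, and O2 carries a formal minus charge and nothing else. The alkyne is plain ethyne, with a triple bond between C5 and C8 and one hydrogen on each of these two carbons. As the new bonds close, C7-S4 drops to a single bond and the triple bond C5-C8 becomes a double bond. The formal charges on S4 and O2 are gone. What is new in the product is a neutral ring of five atoms, with sulfur and oxygen side by side in it.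

This reaction's class has a card (the numbers of one class's reactions, counted together), which rests on 30 reactions of our own computing; each is, as drawn, a 1,3-dipolar cycloaddition of a sulfine (a thiocarbonyl oxide) to an alkyne; without exception they pair a thiocarbonyl S-oxide with ethyne or a disubstituted alkyne. A barrier counts from the separated molecules; all energies are electronic, at ωB97M-V/def2-TZVP//B3LYP-D3(BJ)/def2-SVP in the gas phase. Eight of ten barriers of the card lie between 15.3 kcal/mol and 24.7 kcal/mol; the median is 21.7 kcal/mol. Tried on its own members, each left out in turn, the median of the others misses the calculated barrier by 3.0 kcal/mol on the mean; 40% of these estimates lie within two kcal/mol. Without this reaction in the count the card's median, its estimate, is 21.7 kcal/mol. Calculated, this reaction's barrier is 24.2 kcal/mol. Of the card's barriers eight in ten fill a range, and this one lies inside it. At 2.5 kcal/mol too low, the estimate's miss is about as large as the card's mean error of 3.0 kcal/mol. At the saddle point, in eight of ten of the card's reactions C7-C5 measures between 2.17 Å and 2.44 Å; the card's estimate is 2.29 Å, the calculated length 2.20 Å; in eight of ten of the card's reactions O2-C8 measures between 1.89 Å and 2.25 Å; the card's estimate is 2.15 Å, the calculated length 2.16 Å.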